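In `CC(C)(C)C[C@:3]1([O:7]C)[N:5]=[N:2]1>>CC(C)(C)C[C:3][O:7]C.[N:5]#[N:2]`, C3-N5 and C3-N2 have to break. The step drawn here, read from left to right, is a loss of dinitrogen from a diazirine to a carbene. The reactant `C[O:7][C:3]1(CC(C)(C)C)[N:5]=[N:2]1` is a three-membered ring of one carbon and two nitrogen atoms. The ring carbon C3 bears the methoxy group through O7 and also a methylene group that carries a tert-butyl group. Both substituents stay on this carbon in the product `C[O:7][C:3]CC(C)(C)C`, which keeps neither nitrogen atom. The two nitrogen atoms leave as `[N:5]#[N:2]`, and N5-N2 rises to a triple bond. The drawing leaves several questions open. Do the two ring bonds open in one stage, or does an intermediate lie between the ends of the path? How long are these bonds at the saddle point, and how far have their bond orders moved? What happens to the charge on C3 and on the nitrogen atoms? How high is the barrier, and where does the step end?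

The path itself comes first: the path has a single stage. The optimised reactant ring has C3-N5 at 1.47 Å at the reactant end of the path and C3-N2 at 1.45 Å. The saddle point, with a single imaginary frequency of 497i cm-1, has C3-N5 at 2.02 Å and C3-N2 at 1.73 Å at the transition state. In the motion across this saddle point, of the stretching of the two breaking bonds in the imaginary mode, C3-N5 makes up 58%. For the electronic picture, the charges are IAO charges and the bond orders are of Wiberg's kind, in the IAO basis, at B3LYP-D3(BJ)/def2-SVP. The same structure carries a bond order of 0.51 for C3-N5 at the transition state and a bond order of 0.67 for C3-N2, beside a bond order of 2.33 for N5-N2. The bond from the ring carbon to the methoxy oxygen stands at a bond order of 1.25 for O7-C3. How far has the ring opening come in terms of bond order? Here, C3-N5 has made 45% of its change in bond order, and C3-N2 has made 30% of its change in bond order. The two are joined by a synchronicity of 0.79 at the transition state, and on average the two breaking bonds stand at 37% of their change in bond order at the transition state. Where, then, does the saddle point lie between reactant and product? The answer is plain: this is an early transition state.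

Now the charges on the ring atoms. The calculation has C3 with a charge of 0.33 e at the reactant end of the path, and then C3 with a charge of 0.15 e at the transition state. For the nitrogen atoms, the reactant has N5 with a charge of -0.11 e at the reactant end of the path, and the saddle point has N5 with a charge of -0.13 e at the transition state. The second nitrogen atom starts out as N2 with a charge of -0.08 e at the reactant end of the path and reaches N2 with a charge of -0.02 e at the transition state.

The energies remain. The level is ωB97M-V/def2-TZVP//B3LYP-D3(BJ)/def2-SVP in the gas phase and the energies are given in electronic energy, unless something else is named; a barrier is counted from the minimum at the reactant end of the path. The climb to the saddle point comes out as a barrier of 29.2 kcal/mol in electronic energy above the minimum at the reactant end of the path at ωB97M-V/def2-TZVP//B3LYP-D3(BJ)/def2-SVP in the gas phase. The step closes with a reaction energy in electronic energy between the minima at the two ends of the path at ωB97M-V/def2-TZVP//B3LYP-D3(BJ)/def2-SVP in the gas phase that comes to -4.9 kcal/mol.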